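At the reactant end of the path, before any bond has started to change, there is one molecule, `C[Si](C)(C)[C:7]1=[C:5](C)[N:9](C)[C:2](=[O:6])[C:3]1=O`. The whole step, as drawn, is `C[Si](C)(C)[C:7]1=[C:5](C)[N:9](C)[C:2](=[O:6])[C:3]1=O>>C[Si](C)(C)[C:7](/[C:5](C)=[N:9]/C)=[C:3]=O.[C-:2]#[O+:6]`.

As drawn, from left to right, this step is a loss of carbon monoxide from a pyrrole-2,3-dione to an imidoylketene.

What does the ring of the reactant consist of? It has five atoms: C7, C5, N9, C2 and C3. C7 and C5 are joined by a double bond. N9 is bonded to C5 on one side and to C2 on the other. C2 is a carbonyl carbon with O6 as its oxygen, and C3 is a second carbonyl carbon with an oxygen of its own. These two carbonyl carbons are bonded directly to each other, and C3 is also bonded to C7.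

Which groups stand on these atoms? C7 carries a trimethylsilyl group, attached through its silicon. C5 carries a methyl group, and N9 carries another methyl group. N9 therefore has three bonds to carbon. C2 and C3 carry nothing beyond their oxygens and their ring bonds. The silyl group thus stands next to the carbonyl carbon C3, and the methyl group of N9 stands next to the carbonyl carbon C2.

Which bonds break, and which form? Two bonds break, N9-C2 and C2-C3, and both belong to the same atom, C2. No bond forms between atoms that were apart in the reactant. With both of these bonds gone, C2 leaves the ring with O6 still attached, as carbon monoxide, `[C-:2]#[O+:6]`. The bond C2-O6, drawn double in the reactant, ends as the triple bond of that small molecule.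

What is left of the ring? The four remaining ring atoms stay connected as an open chain, in the sequence N9, C5, C7, C3. Within this chain, N9-C5 rises to a double bond. C7-C5 drops to a single bond. C3-C7 rises to a double bond. C3 keeps its oxygen and becomes the central carbon of the ketene unit, and the open chain is the imidoylketene `C/N=C(\C)C(=C=O)[Si](C)(C)C`.

Where do the groups end up? The trimethylsilyl group remains on C7, now a ketene carbon that is also bonded to C5. The methyl group remains on C5, and the methyl group remains on N9, at the two ends of the new carbon-nitrogen double bond.

At B3LYP-D3(BJ)/def2-SVP in the gas phase: electronic energies, counted from the minimum at the reactant end of the path; a bond's progress is the share made of its change in Wiberg bond order between the path's two ends. This step's barrier is 46.2 kcal/mol and its reaction energy +36.3 kcal/mol. The saddle point in numbers: N9-C2 2.01 Å (bond order 0.38) and C2-C3 2.30 Å (bond order 0.23). On the mean the two breaking bonds have come 71% of their way at the saddle point; the 49 steps of its class computed alike show a median of 75%, eight of ten between 71% and 78%: this step lies at the lower edge of that span. Of these steps the half with a reaction energy of +39.7 kcal/mol or under has its saddle points at a median of 73%, the other half at 75%: in this class the bonds have come less far at the saddle points of the less uphill steps; this step is of the less uphill half. Three classes, computed alike and ordered by their median reaction energies, each with that median and, behind it, the median of how far the bonds have come at its saddle points: a 1,3-dipolar cycloaddition of a nitrile ylide to an alkyne, 46 steps: -91.5 kcal/mol, 16%; a 1,3-dipolar cycloaddition of an azimine to an alkene, 45 steps: -26.9 kcal/mol, 39%; this step's class, 49 steps: +39.7 kcal/mol, 75%. With the geometries unchanged, a better level, ωB97M-V/def2-TZVP, gives this step a reaction energy of +26.7 kcal/mol. At ωB97M-V/def2-TZVP the median reaction energy for this step's class would be about +31 kcal/mol in place of +39.7 kcal/mol.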